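`CC(C)(C)O/[C:11]([CH:10]=[CH2:9])=[CH:7]/[CH:8]=[CH:6]\[CH3:5]>>CC(C)(C)O[C:11](=[CH:10]/[CH3:9])/[CH:7]=[CH:8]\[CH:6]=[CH2:5]`

`c1cncc(/[C:11]([CH:10]=[CH2:9])=[CH:7]/[CH:8]=[CH:6]\[CH3:5])c1>>c1cncc([C:11](=[CH:10]/[CH3:9])/[CH:7]=[CH:8]\[CH:6]=[CH2:5])c1`

Read from left to right, both reactions drawn here are of one class: each is a [1,7]-sigmatropic hydrogen shift.

Same in both the tert-butoxy member and the 3-pyridyl member: a conjugated triene on a chain of seven carbons, running C9, C10, C11, C7, C8, C6, C5, with C9 as a methylene end and C5 as a methyl end. In the same step, H5-C5 breaks and H5-C9 forms. C5-C6, C8-C7 and C11-C10 each rise to a double bond; C6-C8, C7-C11 and C10-C9 each drop to a single bond.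

The one changed group sits on C11. In the tert-butoxy member, C11 carries an oxygen that bears a tert-butyl group. In the 3-pyridyl member, C11 is bonded directly to a carbon of a six-membered pyridine ring, with one ring carbon between that carbon and the ring nitrogen. C11 is neither of the two carbons exchanging H5: C10 stands between it and C9, and C7, C8 and C6 stand between it and C5.

Each product is again a conjugated triene, with C5 as the methylene end, C9 as a methyl group on C10, and the changed group on C11.

The two barriers have one kind of zero: the reactant at its lowest located minimum; both media are asked on one set of geometries, optimised in the gas phase; gaps of 1.0 kcal/mol or less are left uncalled; the kind of energy and the level stay the same throughout: electronic energy, at B3LYP-D3(BJ)/def2-SVP. In the gas phase the calculation gives 22.9 kcal/mol for the tert-butoxy member and 21.6 kcal/mol for the 3-pyridyl member, a gap of 1.3 kcal/mol with the 3-pyridyl member as the lower. In a conductor-like polarizable continuum model of toluene, the tert-butoxy member has a barrier of 23.2 kcal/mol and the 3-pyridyl member one of 21.9 kcal/mol; the 3-pyridyl member's is the lower by 1.3 kcal/mol. The tert-butoxy member's barrier moves by +0.3 kcal/mol from the gas phase to the conductor-like model of toluene, the 3-pyridyl member's by +0.3 kcal/mol; the gap, the 3-pyridyl member's barrier less the tert-butoxy member's, stays at -1.3 kcal/mol: no move, to the tenth. Taking the counted pairs of the class together, 164 pairs of 66 reactions, barriers move by 0.3 kcal/mol in the median, gaps by 0.1 kcal/mol, each taken without its sign; in eight of ten pairs the gap moves by 0.3 kcal/mol at most; among the 102 pairs with a called gap in the gas phase the order is the same in the conductor-like model of toluene for 98, the other way round for none and too close to call for 4; the count holds this pair too. Should a further pair of this class come up, the gap in the gas phase carries over to the conductor-like model of toluene as it is, within 0.3 kcal/mol in eight cases of ten; the barriers themselves move at least twice as far: 0.3 kcal/mol in the median against 0.1 kcal/mol; the 0.3 kcal/mol comes from the spread of the gaps' moves and holds nothing of the error of the continuum model. This pair's gap moves by 0.0 kcal/mol, within the 0.3 kcal/mol that eight of ten keep; the order of the two holds, with the 3-pyridyl member the lower in the gas phase as in the conductor-like model of toluene.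

How often such an estimate holds was counted on some computed cases of the class; for further cases it may hold less often.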